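`C/[N:2]=[C:8](\c1ccc(-c2ccc(Cl)cc2)cc1)[N:9]=[N+:7]=[N-:5]`

One new bond has to be made, N2-N5, which joins the methyl-bearing nitrogen to the terminal nitrogen of the azide group. No bond of the reactant breaks as drawn. In the same step N2-C8 and N7-N9 drop to single bonds, and C8-N9 rises to a double bond. The reactant is `C/[N:2]=[C:8](\c1ccc(-c2ccc(Cl)cc2)cc1)[N:9]=[N+:7]=[N-:5]`. Its N2 carries a methyl group and is double-bonded to C8. Besides N2, C8 holds the azide nitrogen N9 and an aryl group. The azide group is a chain of three nitrogens, N9, N7 and N5, drawn with a formal positive charge on N7 and a formal negative charge on N5, and the molecule as a whole is neutral. The aryl group on C8 is a phenyl ring whose para position bears a second phenyl ring, and this second ring has a chlorine atom para to the link between the two rings. Of the reacting atoms, N2 alone bears the methyl group and C8 alone bears the aryl group; N9, N7 and N5 carry no substituent. The product is `C[n:2]1[c:8](-c2ccc(-c3ccc(Cl)cc3)cc2)[n:9][n:7][n:5]1`, an isomer of the reactant. It is a tetrazole, a five-membered ring of four nitrogens and one carbon. Read around the ring, the atoms run N2, N5, N7, N9, C8 and back to N2. The methyl group remains on N2, now a ring nitrogen between C8 and N5. The aryl group remains on C8, the only ring carbon, which lies between N2 and N9, and the chlorine remains on the outer phenyl ring. The product is drawn with no formally charged atom. A card of this reaction's class is counted over 32 reactions that we have computed ourselves, each with a path that joins its two ends; each is, as drawn, an azide-tetrazole ring closure; all of them start from an N-methylbenzimidoyl azide with a group in the para position. The level is ωB97M-V/def2-TZVP//B3LYP-D3(BJ)/def2-SVP in the gas phase, the energies are electronic, and a barrier counts from the minimum at the reactant end of the path. Eight of ten barriers of the card lie between 13.7 kcal/mol and 13.9 kcal/mol; the median is 13.8 kcal/mol. With each member left out in turn, the median of the others misses its barrier by 0.1 kcal/mol on the mean and comes within two kcal/mol for 100% of them. Left out in its turn, this reaction is given 13.8 kcal/mol. Calculated, the barrier is 13.9 kcal/mol. Against the card's middle eight tenths this barrier lies at the span's upper edge. The estimate came out 0.1 kcal/mol too low, a miss about as large as the card's mean error of 0.1 kcal/mol. At the saddle point, N2-N5: between 2.19 Å and 2.20 Å in eight of ten of the card's reactions, 2.20 Å by the card's estimate, 2.20 Å in the calculation. The saddle point is early, judged by how far the bond changes have come.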